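I start at the reactant end, with nothing changed yet. Two molecules lie side by side. One is `CC(=O)[N-:4][N+:1](C)=[CH2:8]`. I read it atom by atom. C8 is a methylene end, drawn with a double bond to N1. N1 carries a formal positive charge and a methyl group. N4 sits next to N1, carries the formal negative charge, and bears the acetyl group. The other molecule is `COC(=O)O[CH:7]=[CH2:5]`. Here C5 is a methylene end, double-bonded to C7. C7 holds the oxygen of the methyl carbonate group.

Now the product, `COC(=O)O[C@H:7]1[N:4](C(C)=O)[N:1](C)[CH2:8][CH2:5]1`. It is a ring of five atoms. I trace it: C7, N4, N1, C8, C5, and back to C7. Two links in that ring are absent in the reactants. C8-C5 forms. N4-C7 forms. The two double bonds pay for this. C8-N1 drops to a single bond. C5-C7 drops to a single bond. C7 becomes a stereocentre. The transition state has the exo shape.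

That settles what changes. It leaves three questions open. Does the path run through an intermediate? Where on the path does the transition state lie? How high is it?

I fix my conventions and then walk. For the bonds, charges are IAO charges and bond orders are Wiberg bond orders in the IAO basis. For the energies, energies are given in electronic energy at B3LYP-D3(BJ)/def2-SVP in the gas phase, unless something else is named, and a barrier is counted from the complex of the two partners.

I take the question of the intermediate at once. In the calculation, the path runs in one stage.

Now I walk along. I watch the two gaps, methylene end to methylene end, and N4 to C7. My opening stop is near the reactant end, where at 24% of the stretch of the path in which the bonds change the electronic energy at B3LYP-D3(BJ)/def2-SVP in the gas phase is 6.1 kcal/mol above the complex of the two partners, with C8-C5 at 2.58 Å (bond order 0.12), N4-C7 at 2.46 Å (0.11).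

I note those distances and move on. Next I look for the top. According to the computed path, the transition state lies at 44% of the stretch of the path in which the bonds change. As for its character, judged by how far the bond changes have come, the transition state is early.

How far along is each new bond when it reaches its midpoint? For the carbon-carbon link, C8-C5 is half changed at 52% of the stretch of the path in which the bonds change. For the nitrogen-carbon link, N4-C7 is half changed at 64% of that stretch.

I go past the top and stop once again, on the product side. Again I look at the same two gaps and at the energy. There, at 75% of the stretch of the path in which the bonds change the electronic energy at B3LYP-D3(BJ)/def2-SVP in the gas phase is 8.6 kcal/mol below the complex of the two partners, with C8-C5 at 1.68 Å (bond order 0.88), N4-C7 at 1.98 Å (0.62).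

One question remains, the height. The path's own top amounts to a 9.2 kcal/mol barrier in electronic energy above the complex of the two partners at B3LYP-D3(BJ)/def2-SVP in the gas phase. On the same geometries, a second energy evaluation yields a 12.4 kcal/mol barrier in electronic energy above the complex of the two partners at ωB97M-V/def2-TZVP//B3LYP-D3(BJ)/def2-SVP in the gas phase.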